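`CC[C@H]1[C@H](C=O)[C@@:6]2(C)[N:4]=[CH:9][C@@H:1]1[N:5]=[N:7]2`

Two bonds have to break in this step: C6-N7 and N5-C1. They tie the two ends of the nitrogen bridge of `CC[C@@H]1[C@@H:1]2[CH:9]=[N:4][C@@:6](C)([N:7]=[N:5]2)[C@H]1C=O` to the ring, N5 being bonded to C1 and N7 to C6. C6 also bears the methyl group. The ethyl group stands on the ring carbon next to C1 and the formyl group on the ring carbon next to C6, and neither group is among the bonds that change. Four further bonds change their order. N7-N5 goes from the double bond of the bridge to the triple bond of `N#N`; C6-N4 rises to a double bond; C1-C9 rises to a double bond; C9-N4 drops to a single bond. What remains of the bicycle is the ring `CC[C@@H]1C=CN=C(C)[C@H]1C=O`.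

How high is the saddle point on the way to these two products? And does the word barrier name one number here, or several?

For what follows, barriers are counted from the reactant at its lowest located minimum; unless something else is named they are given in electronic energy, in the gas phase, at ωB97M-V/def2-TZVP//B3LYP-D3(BJ)/def2-SVP. On that footing the step has a barrier of 11.1 kcal/mol in electronic energy above the reactant at its lowest located minimum at ωB97M-V/def2-TZVP//B3LYP-D3(BJ)/def2-SVP in the gas phase. This is the bare height of the saddle point, and each further kind of energy starts from it.

Does the zero-point term move the number, and in which direction? With that term included, the calculation places the saddle point at a barrier of 9.2 kcal/mol in electronic energy with zero-point energy above the reactant at its lowest located minimum at ωB97M-V/def2-TZVP//B3LYP-D3(BJ)/def2-SVP in the gas phase. As a shift, going from electronic energy to electronic energy with zero-point energy at B3LYP-D3(BJ)/def2-SVP in the gas phase lowers the barrier, counted from the reactant at its lowest located minimum, by 1.9 kcal/mol.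

What happens on passing to enthalpy? The step then has a barrier of 9.5 kcal/mol in enthalpy above the reactant at its lowest located minimum at ωB97M-V/def2-TZVP//B3LYP-D3(BJ)/def2-SVP in the gas phase. Expressed as a shift, going from electronic energy to enthalpy at B3LYP-D3(BJ)/def2-SVP in the gas phase lowers the barrier, counted from the reactant at its lowest located minimum, by 1.6 kcal/mol.

The free energy of activation is the difference in free energy between the saddle point and the reactant, the quantity that transition-state theory relates to a rate constant. With all vibrations treated as harmonic, the step has a barrier of 8.9 kcal/mol in free energy (harmonic, 1 atm) above the reactant at its lowest located minimum at ωB97M-V/def2-TZVP//B3LYP-D3(BJ)/def2-SVP in the gas phase. As a shift from the bare height, going from electronic energy to free energy (harmonic, 1 atm) at B3LYP-D3(BJ)/def2-SVP in the gas phase lowers the barrier, counted from the reactant at its lowest located minimum, by 2.2 kcal/mol.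

Two choices remain within the free energy: how the low modes are handled, and which standard state applies. For the low modes, the alternative treatment places the saddle point at a barrier of 9.0 kcal/mol in free energy (low modes after Grimme, 1 atm) above the reactant at its lowest located minimum at ωB97M-V/def2-TZVP//B3LYP-D3(BJ)/def2-SVP in the gas phase. Turning to the standard state, the harmonic treatment gives a barrier of 8.9 kcal/mol in free energy (harmonic, 1 M) above the reactant at its lowest located minimum at ωB97M-V/def2-TZVP//B3LYP-D3(BJ)/def2-SVP in the gas phase. The corresponding entry with the alternative low-mode treatment is a barrier of 9.0 kcal/mol in free energy (low modes after Grimme, 1 M) above the reactant at its lowest located minimum at ωB97M-V/def2-TZVP//B3LYP-D3(BJ)/def2-SVP in the gas phase.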